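The step is drawn as `c1(cc(OC)c[c:8]c1N(C(c1ccc(CNc2nc(ccn2)-c2cccnc2)cc1)=O)C[CH:1]=[CH2:3])N>>c1ncccc1-c1ccnc(NCc2ccc(cc2)C(N2c3[c:8](cc(cc3N)OC)[CH2:3][CH:1]C2)=O)n1`. In the reactant, C8 is the radical carbon of a benzene ring. Its ring neighbour on one side bears the amide nitrogen, and the next ring carbon beyond that bears an amino group. A methoxy group stands on the same ring, on the carbon next to the ring hydrogen that flanks C8. The amide nitrogen carries the allyl group, whose terminal methylene carbon is C3 and whose inner carbon is C1. The same nitrogen also carries a benzoyl group, linked through a methylene and an amino group to a pyrimidine ring with a pyridine ring on it.

The change drawn is an attack of an aryl radical on an allyl group that closes a six-membered ring. One bond forms, C3-C8, which joins the radical carbon to the methylene end of the allyl group. C3-C1 falls to a single bond, and in the product the open valence stands on C1.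

For the allyl double bond, the calculation yields C3-C1 measuring 1.32 Å at the start of the path. How far apart do C3 and C8 stand at the transition state, and how far has C3-C1 stretched there? The optimised structure shows C3-C8 at 2.32 Å in the transition structure, beside C3-C1 at 1.35 Å at the saddle. The closed ring shows C3-C8 at 1.51 Å at the product end, beside a C3-C1 distance of 1.49 Å at the path's product end.

How high is the barrier to this closure, and where does the step finish in energy? Gas-phase free energy (low modes treated after Grimme, 298 K, 1 atm) is meant, counted from the path's first minimum. A neural network potential named OrbMol v2 produced both geometries and energies. In the calculation, forming C3-C8 meets a 7.0 kcal/mol barrier. Across the step as drawn, the computed energies give a reaction energy that comes to -35.2 kcal/mol between the minima at either end. A single initial conformer underlies the barrier. The potential stands in for ωB97M-V/def2-TZVPD.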